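The bonds to be made and broken are read from the labelled atoms of `C/[N:2]=[N+:4](\C)[N-:3]C(=O)C(F)F.CS[C:6]#[CH:9]>>CS[C:6]1=[CH:9][N:2](C)[N:4](C)[N:3]1C(=O)C(F)F`. The step drawn here, read from left to right, is a 1,3-dipolar cycloaddition of an azimine to an alkyne. The azimine `C/[N:2]=[N+:4](\C)[N-:3]C(=O)C(F)F` is an open chain of three nitrogen atoms, N2, N4 and N3. N2 bears a methyl group and is drawn double-bonded to N4. N4 bears a second methyl group and the formal positive charge. N3 bears the formal negative charge and a difluoroacetyl group, attached through its carbonyl carbon. The alkyne `CS[C:6]#[CH:9]` is terminal: C9 carries a hydrogen, and C6 carries a methylthio group through sulfur. Two bonds have to be made and none broken. N2-C9 forms, joining the methyl-bearing end of the azimine to the terminal alkyne carbon, and N3-C6 forms, joining the acylated end to the sulfur-bearing carbon. N2-N4 drops to a single bond, and C9-C6, triple in the alkyne, is double in the product `CS[C:6]1=[CH:9][N:2](C)[N:4](C)[N:3]1C(=O)C(F)F`, a five-membered ring of N2, N4, N3, C6 and C9 that carries no formal charges. Nothing was optimised in a solvent model: the gas-phase geometries are kept, and the energy in such a model is computed on them as they are; every barrier here is an electronic energy at B3LYP-D3(BJ)/def2-SVP; a barrier is counted from the separated molecules. This step has a barrier of 2.2 kcal/mol in the gas phase and one of 5.6 kcal/mol in a conductor-like polarizable continuum model of toluene: the change of medium shifts the barrier by +3.4 kcal/mol. Among the steps counted for the class, 406 in all, the same change of medium shifts the barrier by +2.0 kcal/mol in the median, and by +0.8 kcal/mol to +3.3 kcal/mol in eight of ten; this step belongs to those counted and lies above that span. Where a further step of this class comes in, the estimate of the barrier in the conductor-like model of toluene is the value in the gas phase plus 2.0 kcal/mol, in most cases within 1.3 kcal/mol, the farthest that the span runs from its median; the margin takes up the spread of the shift: how near a continuum model comes to a real solvent is another matter; the margin of this class is larger than half of its median shift (1.3 kcal/mol against 2.0 kcal/mol): in eight of ten counted steps the barrier shifts the same way, by +0.8 kcal/mol at one end and +3.3 kcal/mol at the other. With this step's own numbers the rule reads 2.2 kcal/mol plus 2.0 kcal/mol, or 4.2 kcal/mol, beside 5.6 kcal/mol computed in the conductor-like model of toluene, and that leaves 1.4 kcal/mol, outside the margin; without the 2.0 kcal/mol of the rule the gap is 3.4 kcal/mol.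

How often such an estimate holds was counted on some computed cases of the class; for further cases it may hold less often.

B3LYP-D3(BJ)/def2-SVP puts this step's gas-phase barrier too low: on the same geometries ωB97M-V/def2-TZVP gives 11.3 kcal/mol.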